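`C[C:2]([CH:7]=[CH2:3])=[CH2:8].C/[N:5]=[CH:4]/c1ccncc1`

A methyl group sits on C2 of the diene, right next to the methylene end C8, and the other methylene end, C3, hangs on C7, which carries a single hydrogen. The imine has a methyl group on N5 and a pyridine ring on C4. Drawn out, the step is `C[C:2]([CH:7]=[CH2:3])=[CH2:8].C/[N:5]=[CH:4]/c1ccncc1>>C[C:2]1=[CH:7][CH2:3][C@H:4](c2ccncc2)[N:5](C)[CH2:8]1`. The step drawn here, read from left to right, is a hetero-Diels-Alder reaction of a diene with a heterodienophile.

Two new bonds close the ring, C3-C4 and C8-N5. C7-C2 rises to a double bond, while C3-C7, C2-C8 and C4-N5 each drop to a single bond. The product ring has six atoms, with the methyl group still on N5 and the pyridine ring still on C4. The transition state is exo, and the reacting atoms form a ring of six in it.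

What does it cost to get there? From the structures alone, one would expect the imine to be a weak partner for the diene. The forecaster reasoned that the nitrogen lone pair would raise the imine's occupied orbitals and that the pyridine ring on C4 would lower its accepting orbital only modestly. The pairing with the methylated diene should therefore be mediocre. The forecaster thought that bonding C4 to C3 would go against the preference of the methyl group and add to the barrier. Trading two pi bonds for two sigma bonds should run downhill. The forecaster argued that a comparatively strong carbon-nitrogen pi bond and the repulsion of the nitrogen lone pair would leave less energy released than in an all-carbon case.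

The setting, unless another is named: electronic energy, ωB97M-V/def2-TZVP//B3LYP-D3(BJ)/def2-SVP, the gas phase, with a barrier measured from the separated molecules. The calculation arrives at a barrier that comes to 24.0 kcal/mol in electronic energy above the separated molecules at ωB97M-V/def2-TZVP//B3LYP-D3(BJ)/def2-SVP in the gas phase. On the height of this climb, the blind forecast of 29.0 kcal/mol for the barrier in electronic energy above the separated molecules at ωB97M-V/def2-TZVP//B3LYP-D3(BJ)/def2-SVP in the gas phase came out 5.0 kcal/mol too high.

That number starts from the two molecules apart. The partners can also start from the complex they form. The step then shows a barrier that comes to 25.6 kcal/mol in electronic energy above the complex of the two partners at ωB97M-V/def2-TZVP//B3LYP-D3(BJ)/def2-SVP in the gas phase. Counted from the complex of the two partners the barrier in electronic energy at B3LYP-D3(BJ)/def2-SVP in the gas phase is 2.6 kcal/mol higher than counted from the separated molecules. Keep basis-set superposition in mind: with a double-zeta basis, partners that sit close use each other's basis functions, so the complex and the saddle point both come out a few kcal/mol too low relative to the separated molecules.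

Next come other levels on the same structures. Level after level on the same structures (the saddle point and the minima on both sides, from B3LYP-D3(BJ)/def2-SVP), the barrier in electronic energy above the separated molecules in the gas phase reads 16.4 kcal/mol at B3LYP-D3(BJ)/def2-SVP, 19.5 kcal/mol at M06-2X/6-31G(d), 14.3 kcal/mol at PBE0-D3(BJ)/def2-SVP, 23.7 kcal/mol at ωB97X-D/def2-TZVP and 24.0 kcal/mol at ωB97M-V/def2-TZVP. Measured against the level that made the geometries, going from B3LYP-D3(BJ)/def2-SVP to M06-2X/6-31G(d)//B3LYP-D3(BJ)/def2-SVP, in electronic energy in the gas phase, raises the barrier, counted from the separated molecules, by 3.1 kcal/mol. In the same comparison, going from B3LYP-D3(BJ)/def2-SVP to PBE0-D3(BJ)/def2-SVP//B3LYP-D3(BJ)/def2-SVP, in electronic energy in the gas phase, lowers the barrier, counted from the separated molecules, by 2.1 kcal/mol. The third such comparison is this one: going from B3LYP-D3(BJ)/def2-SVP to ωB97X-D/def2-TZVP//B3LYP-D3(BJ)/def2-SVP, in electronic energy in the gas phase, raises the barrier, counted from the separated molecules, by 7.3 kcal/mol.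

Solvent comes in last. The barrier, counted from the separated molecules, rises by 1.3 kcal/mol on the way from the gas phase into a conductor-like polarizable continuum model of acetonitrile, at B3LYP-D3(BJ)/def2-SVP, in electronic energy. The barrier, counted from the separated molecules, moves by 0.7 kcal/mol on the way from the gas phase into the SMD (solvation model based on density) continuum model of acetonitrile, at B3LYP-D3(BJ)/def2-SVP, in electronic energy: the two values count as about the same. For the other solvent, the barrier, counted from the separated molecules, moves by 0.7 kcal/mol on the way from the gas phase into a conductor-like polarizable continuum model of toluene, at B3LYP-D3(BJ)/def2-SVP, in electronic energy: the two values count as about the same. The barrier, counted from the separated molecules, moves by 0.5 kcal/mol on the way from the gas phase into the SMD (solvation model based on density) continuum model of toluene, at B3LYP-D3(BJ)/def2-SVP, in electronic energy: the two values count as about the same.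

Where does the step lead? The path ends with a reaction energy that comes to -31.7 kcal/mol in electronic energy between the minima at the two ends of the path at ωB97M-V/def2-TZVP//B3LYP-D3(BJ)/def2-SVP in the gas phase. The geometry's own level has a reaction energy that comes to -29.3 kcal/mol in electronic energy between the minima at the two ends of the path at B3LYP-D3(BJ)/def2-SVP in the gas phase. The two sides stand at a reaction energy that comes to -33.3 kcal/mol in electronic energy between the separate, relaxed molecules of the two sides at ωB97M-V/def2-TZVP//B3LYP-D3(BJ)/def2-SVP in the gas phase. The blind forecast of -27.0 kcal/mol for the reaction energy in electronic energy between the separate, relaxed molecules of the two sides at ωB97M-V/def2-TZVP//B3LYP-D3(BJ)/def2-SVP in the gas phase came out 6.3 kcal/mol too high.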